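Drawn as `COC(=O)[C:7]1=[CH:2][C@@H:5]2[C@@H](C3CC3)C[C@H:4]1[O:3][C:8]2=O>>COC(=O)[C:7]1=[CH:4]C[C@H](C2CC2)[CH:5]=[CH:2]1.O=[C:8]=[O:3]`, the step has a methyl ester group on C7, one hydrogen on each of C2, C4 and C5, a methylene group next to C4, and a cyclopropyl-bearing carbon next to C5. The step drawn here, read from left to right, is a retro-Diels-Alder loss of carbon dioxide from the bicyclic adduct of a 2-pyrone and an alkene.

The reactant, `COC(=O)[C:7]1=[CH:2][C@H:5]2[C:8](=O)[O:3][C@@H:4]1C[C@@H]2C1CC1`, is one molecule with C4 and C5 as its bridgeheads, joined by three bridges. One bridge is the pair C7 and C2, linked by a double bond, with C7 on C4 and C2 on C5. A second bridge is the methylene group and the cyclopropyl-bearing carbon. The third is a lactone: O3 sits on C4, and the carbonyl carbon C8 sits on C5 and carries the second oxygen of the lactone. The two carbon bridges and the bridgeheads make up a ring of six carbons.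

The product side holds two molecules. One, `COC(=O)[C:7]1=[CH:4]C[C@H](C2CC2)[CH:5]=[CH:2]1`, is a cyclohexadiene with C2, C4, C5 and C7 in its ring. The other, `O=[C:8]=[O:3]`, is carbon dioxide, made of C8, O3 and the carbonyl oxygen of the lactone. Nothing on the product side links two atoms that were apart in the reactant. C5-C8 breaks, and C4-O3 breaks. In the ring, C5-C2 rises to a double bond, C7-C4 rises to a double bond, and C2-C7 drops to a single bond. At the departing carbon, O3-C8 rises to a double bond.

One set of geometries, optimised at B3LYP-D3(BJ)/def2-SVP, serves both levels; each reaction energy is taken between the separate, relaxed molecules of the two sides; electronic energies in the gas phase are used throughout. The reaction energy of this step is -7.6 kcal/mol at B3LYP/def2-SVP, -1.9 kcal/mol at B3LYP-D3(BJ)/def2-SVP: the reaction energy shifts by +5.7 kcal/mol. Within the class, over 384 counted steps, the shift has its median at +6.2 kcal/mol; +5.5 kcal/mol to +7.2 kcal/mol holds eight of ten; this step, one of those counted, lies inside that span. On a further step of the class, the class's rule gives that step's reaction energy at B3LYP-D3(BJ)/def2-SVP as the one at B3LYP/def2-SVP plus 6.2 kcal/mol, give or take 1.0 kcal/mol, that span's farthest reach from its median; it is the shift's spread that the margin measures: how near either level comes to the true value is another matter. Worked on this step, -7.6 kcal/mol plus 6.2 kcal/mol makes -1.4 kcal/mol, where B3LYP-D3(BJ)/def2-SVP gives -1.9 kcal/mol; the two values lie 0.5 kcal/mol apart, inside the margin.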